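Look at the reactant `[H]/[N:1]=[CH:7]/[CH:9](N(C)C)[OH:5]` and see what sits where. C9 carries four things: the dimethylamino group, the hydroxyl oxygen O5 with its hydrogen H5, the hydrogen H9, and the imine carbon C7. C7 is doubly bonded to N1, and N1 bears one hydrogen of its own. Now look at the product `CN(C)[C:9](=[O:5])[CH2:7][NH2:1]`. C9 has become a carbonyl carbon that still holds the dimethylamino group, C7 is a methylene carbon, and N1 is a primary amine nitrogen.

Which bonds have to change? Two hydrogens move. O5-H5 breaks and N1-H5 forms. C9-H9 breaks and C7-H9 forms. C9-O5 rises to a double bond and C7-N1 drops to a single bond. The whole step is `[H]/[N:1]=[CH:7]/[CH:9](N(C)C)[OH:5]>>CN(C)[C:9](=[O:5])[CH2:7][NH2:1]`, and the reacting atoms form a ring of six atoms at the transition state.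

What would you expect with nothing but these drawings? The forecaster reasoned that the two transfers should differ in ease. It thought that moving H5 between two electronegative atoms would be the soft part of the motion. The shift of H9 between neighbouring carbons was expected to be costly, since it would have to carry electron density from C9 to C7. The forecaster therefore expected O5-H5 to stretch ahead of everything else, with N1-H5 expected to finish only afterwards. It pictured one saddle point whose path would show two recognisable stages. The forecaster argued that the motion of H9 should dominate the barrier, so the transition state should be central. It expected such a double shift to be expensive and guessed a barrier accordingly.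

Now walk the path. Two conventions before any number: bond orders are Wiberg bond orders in the IAO basis, and energies are given in electronic energy at B3LYP-D3(BJ)/def2-SVP in the gas phase, unless something else is named, and a barrier is counted from the minimum at the reactant end of the path.

Where do the two hydrogens stand near the reactant end? Look at H5 between O5 and N1, and at H9 on C9: at 3% of the stretch of the path in which the bonds change the electronic energy at B3LYP-D3(BJ)/def2-SVP in the gas phase is 5.4 kcal/mol above the minimum at the reactant end of the path, with C7-H9 at 2.07 Å (bond order 0.01), N1-H5 at 1.63 Å (0.16), C9-H9 at 1.13 Å (0.86), O5-H5 at 1.00 Å (0.71).

Next you want to know where the top of the path lies. The calculation finds that the transition state comes at 50% of the stretch of the path in which the bonds change. On that point, the blind forecast that the transition state would be central holds: judged by how far the bond changes have come, the transition state is central.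

How do the two hydrogens share the path? Take the carbon-bound one against the oxygen-bound one: along the path O5-H5 changes before C9-H9. For the two bonds to H5, the blind forecast that O5-H5 would change before N1-H5 along the path does not hold: along the path O5-H5 and N1-H5 change together. As for the outline of the path, the forecast that the path would run in two stages does not hold: the path has a single stage.

How high is the top? The calculation gives a barrier of 30.3 kcal/mol in electronic energy above the minimum at the reactant end of the path at B3LYP-D3(BJ)/def2-SVP in the gas phase. On the same geometries it gives a barrier of 33.7 kcal/mol in electronic energy above the minimum at the reactant end of the path at ωB97M-V/def2-TZVP//B3LYP-D3(BJ)/def2-SVP in the gas phase. On the height, the blind forecast of 55.0 kcal/mol for the barrier in electronic energy above the minimum at the reactant end of the path at B3LYP-D3(BJ)/def2-SVP in the gas phase came out 24.7 kcal/mol too high.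

Finally, go to the product end and look again at all four bonds to hydrogen, with H5 now at N1 and H9 at C7: at 99% of the stretch of the path in which the bonds change the electronic energy at B3LYP-D3(BJ)/def2-SVP in the gas phase is -7.7 kcal/mol above the minimum at the reactant end of the path, with C7-H9 at 1.19 Å (bond order 0.81), N1-H5 at 1.01 Å (0.87), C9-H9 at 1.75 Å (0.06), O5-H5 at 2.00 Å (0.04).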